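`COC(=O)C[C:5]#[N+:8][S-:7].O=C[CH:2]=[CH2:3]`

Student: What does putting a formyl group on C2, in place of a methylthio group, do to this ring-forming step?

Tutor: Begin with what stays the same. In both reactions one partner is `COC(=O)C[C:5]#[N+:8][S-:7]`, in which N8 links carbon C5 to sulfur S7, and the ester group stands on the methylene next to C5. The other partner has a carbon-carbon double bond between C2 and C3, with C3 as a methylene end. In both reactions C5-C2 forms, S7-C3 forms, C5-N8 drops to a double bond, and C2-C3 drops to a single bond. Each product holds a five-membered ring, as you can count in `COC(=O)C[C:5]1=[N:8][S:7][CH2:3][C@@H:2]1C=O`.

One thing differs: the group on C2. The formyl member starts from `[CH2:3]=[CH:2]C=O`, the methylthio member from `[CH2:3]=[CH:2]SC`. The group sits directly on an atom that gains a new bond in this step, and its neighbour C3 gains the other one.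

So the questions are these. How high is the barrier in each member? How long is each new bond at the transition state? What charge sits on the reacting atoms, and where does each step end?

Take the barrier. The level is ωB97M-V/def2-TZVP//B3LYP-D3(BJ)/def2-SVP in the gas phase and the energies are given in electronic energy, unless something else is named; a barrier is counted from the separated molecules. In the calculation, from the methylthio member to the formyl member the barrier in electronic energy above the separated molecules at ωB97M-V/def2-TZVP//B3LYP-D3(BJ)/def2-SVP in the gas phase goes down by 8.5 kcal/mol, from 9.2 kcal/mol to 0.7 kcal/mol.

Now look inside each transition state, one bond at a time. By bond order is meant the Wiberg bond order in the IAO basis, by charge the IAO charge, at B3LYP-D3(BJ)/def2-SVP. For the position along the path, the transition state is early in both members.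

The group stands on C2. The bond to ask about next is C5-C2, the new bond at that very atom. In the optimised structures, C5-C2 at the transition state of the methylthio member, 2.26 Å, is shorter than that bond at the transition state of the formyl member, 2.31 Å. The other new bond joins the methylene end to sulfur. For S7-C3, S7-C3 at the transition state of the formyl member, 2.53 Å, is shorter than that bond at the transition state of the methylthio member, 2.70 Å. How evenly do the two bonds come along in the methylthio member? S7-C3 and C5-C2 are about equally far along at the transition state of the methylthio member.

Next come the charges, atom by atom, beginning with the carbon that bears the group. The charge on C2 at the transition state of the formyl member, -0.23 e, is more positive than that at the transition state of the methylthio member, -0.28 e. At the other end of the new C5-C2 bond, the charge on C5 at the transition state of the methylthio member, 0.12 e, is more negative than that at the transition state of the formyl member, 0.15 e. At the sulfur, the charge on S7 at the transition state of the methylthio member, 0.02 e, is more negative than that at the transition state of the formyl member, 0.07 e.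

Both steps end at the ring, and the reaction energy in electronic energy between the separate, relaxed molecules of the two sides at ωB97M-V/def2-TZVP//B3LYP-D3(BJ)/def2-SVP in the gas phase for the formyl member, -51.7 kcal/mol, is higher than that for the methylthio member, -54.7 kcal/mol. One more look at the barriers: the barrier in electronic energy above the separated molecules at B3LYP-D3(BJ)/def2-SVP in the gas phase for the formyl member, -4.0 kcal/mol, is lower than that for the methylthio member, 3.4 kcal/mol.

Does the barrier go along with either forming distance in this pair?

In this pair the lower barrier in electronic energy above the separated molecules at ωB97M-V/def2-TZVP//B3LYP-D3(BJ)/def2-SVP in the gas phase goes with the shorter S7-C3 distance at the transition state.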